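What happens at the atoms of this four-membered ring when it opens, and which bonds should I follow?

Let us put the two sides down as drawn: `C[C:4]1=[C:3](C)[C@H:2](c2ccco2)[C:7]1=O>>C[C:4](/[C:3](C)=[CH:2]/c1ccco1)=[C:7]=O`.

As drawn, from left to right, this step is an electrocyclic ring opening of a cyclobutenone to a vinylketene.

Start with what sits on the reacting atoms. C2 carries one hydrogen and a furan ring, attached through the furan carbon next to the ring oxygen. C3 and C4 carry one methyl group each, and C7 carries the carbonyl oxygen.

On the left stands a four-membered ring of the carbon atoms C2, C3, C4 and C7: a cyclic ketone with its ring double bond between C3 and C4. C2 is its one stereocentre. On the right stands an open chain: a ketene unit, with C7 bonded to the oxygen and to C4, joined through C4 to an alkene unit that ends at C2, where the furan ring is attached. Each side is a single molecule.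

Now the bonds. C7-C2 breaks, and the ring opens at that point. C7-C4 rises to a double bond. C3-C2 rises to a double bond, drawn with the E geometry, and C2 is no stereocentre on this side. C4-C3 drops to a single bond.

In this class one molecule becomes another; for both reaction energies the reactant side's energy is taken off the product side's: a difference between the minima at the two ends of the path; geometries, harmonic frequencies and energies are all computed at B3LYP-D3(BJ)/def2-SVP in the gas phase. A correction of -0.2 kcal/mol leads from this step's reaction energy of 1.7 kcal/mol in electronic energy to 1.5 kcal/mol with zero-point energy. Every vibration keeps some energy even at absolute zero, its zero-point energy; the number of molecules stays the same, so no free motion is traded for vibration: the correction comes from vibrations that have grown stiffer or softer. Leaving the class aside and counting all 550 computed steps in which one molecule becomes another, none larger than 23 non-hydrogen atoms, around a median of +0.3 kcal/mol, four in five of the corrections lie from -1.0 kcal/mol to +2.1 kcal/mol; so a step of no known class is estimated by its electronic reaction energy unchanged, with 1.8 kcal/mol as the margin. In this one class 127 steps are counted: median correction -0.9 kcal/mol, four fifths of them between -1.3 kcal/mol and -0.5 kcal/mol; this step lies over that range. To estimate the reaction energy with zero-point energy of a further step of this class, take 0.9 kcal/mol off its electronic reaction energy and allow 0.4 kcal/mol, that range's farthest reach from its median; it is the correction's spread that the margin measures: how accurate the reaction energy is at this level is another matter. This step by the coarser rule: 1.7 kcal/mol unchanged, against 1.5 kcal/mol from the calculation, a gap of 0.2 kcal/mol, inside that rule's margin of 1.8 kcal/mol. The class's rule, worked likewise: 1.7 kcal/mol less 0.9 kcal/mol gives 0.8 kcal/mol, 0.7 kcal/mol from the computed 1.5 kcal/mol, outside the class's margin of 0.4 kcal/mol; the nearer estimate is the coarser one.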